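The question is how high the barrier of this step is, and how its number depends on the kind of energy and on where the count starts.

The step as drawn is `c1cc(-c2cc[c:7]([N+:9]#[C-:2])cc2)co1>>c1cc(-c2cc[c:7]([C:2]#[N:9])cc2)co1`. C7 is a carbon of a benzene ring and bears the isocyano group through N9, with a positive formal charge on N9 and a negative one on the terminal atom C2. The para position of that ring carries a five-membered furan ring, which holds no reacting atom. On the product side C7 bears C2, and N9 stands at the end of the chain. C7-C2 forms and C7-N9 breaks in the same step.

The step drawn here, read from left to right, is a rearrangement of an isocyanide to a nitrile.

From the structures one would expect the barrier to come from C7 bridging both atoms of the carbon-nitrogen unit while the triple bond stays in place. The forecaster reasoned that the ring pi system could interact with the bridging carbon and ease that passage. The forecaster argued that the product should lie below the reactant because an aryl-carbon bond should replace a weaker aryl-nitrogen bond. The forecaster judged the furan ring too remote to change that gap by much.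

The level is ωB97M-V/def2-TZVP//B3LYP-D3(BJ)/def2-SVP in the gas phase and the energies are given in electronic energy, unless something else is named; a barrier is counted from the reactant at its lowest located minimum. For this saddle point the calculation arrives at a 37.2 kcal/mol barrier in electronic energy above the reactant at its lowest located minimum at ωB97M-V/def2-TZVP//B3LYP-D3(BJ)/def2-SVP in the gas phase. As for the barrier, the blind forecast of 37.0 kcal/mol for the barrier in electronic energy above the reactant at its lowest located minimum at ωB97M-V/def2-TZVP//B3LYP-D3(BJ)/def2-SVP in the gas phase was 0.2 kcal/mol too low, which counts as a hit.

Zero-point energy is the next term, and with it the step carries a 35.5 kcal/mol barrier in electronic energy with zero-point energy above the reactant at its lowest located minimum at ωB97M-V/def2-TZVP//B3LYP-D3(BJ)/def2-SVP in the gas phase. Going from electronic energy to electronic energy with zero-point energy at B3LYP-D3(BJ)/def2-SVP in the gas phase lowers the barrier, counted from the reactant at its lowest located minimum, by 1.6 kcal/mol. The next kind of energy gives a 35.4 kcal/mol barrier in enthalpy above the reactant at its lowest located minimum at ωB97M-V/def2-TZVP//B3LYP-D3(BJ)/def2-SVP in the gas phase. Going from electronic energy to enthalpy at B3LYP-D3(BJ)/def2-SVP in the gas phase lowers the barrier, counted from the reactant at its lowest located minimum, by 1.8 kcal/mol.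

The free energy of activation is the free-energy difference between the saddle point and the reactant, the quantity that enters a rate expression. Its harmonic form gives a 35.7 kcal/mol barrier in free energy (harmonic, 1 atm) above the reactant at its lowest located minimum at ωB97M-V/def2-TZVP//B3LYP-D3(BJ)/def2-SVP in the gas phase. Going from electronic energy to free energy (harmonic, 1 atm) at B3LYP-D3(BJ)/def2-SVP in the gas phase lowers the barrier, counted from the reactant at its lowest located minimum, by 1.5 kcal/mol. The treatment of the low modes comes next, with a 35.6 kcal/mol barrier in free energy (low modes after Grimme, 1 atm) above the reactant at its lowest located minimum at ωB97M-V/def2-TZVP//B3LYP-D3(BJ)/def2-SVP in the gas phase. The other standard state brings a 35.7 kcal/mol barrier in free energy (harmonic, 1 M) above the reactant at its lowest located minimum at ωB97M-V/def2-TZVP//B3LYP-D3(BJ)/def2-SVP in the gas phase, and with the low modes treated as before, a 35.6 kcal/mol barrier in free energy (low modes after Grimme, 1 M) above the reactant at its lowest located minimum at ωB97M-V/def2-TZVP//B3LYP-D3(BJ)/def2-SVP in the gas phase.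

Back in electronic energy, the count can start at the end of the path itself, and from there the calculation has a 37.2 kcal/mol barrier in electronic energy above the minimum at the reactant end of the path at ωB97M-V/def2-TZVP//B3LYP-D3(BJ)/def2-SVP in the gas phase.

Past the saddle point lies the nitrile, and the step as a whole comes with a -19.9 kcal/mol reaction energy in electronic energy between the separate, relaxed molecules of the two sides at ωB97M-V/def2-TZVP//B3LYP-D3(BJ)/def2-SVP in the gas phase. The blind forecast of -21.0 kcal/mol for the reaction energy in electronic energy between the separate, relaxed molecules of the two sides at ωB97M-V/def2-TZVP//B3LYP-D3(BJ)/def2-SVP in the gas phase was 1.1 kcal/mol too low, which counts as a hit.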